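In the reaction `[H]/[N:5]=[C:4](/C#N)NCC=[CH2:9]>>N#C[C:4]1([NH2:5])NCC=[CH:9]1`, how high is the barrier and what does the transition state look like?

At sight of these structures the forecaster pictured a hydrogen handed from C9 to N5 inside a four-centre core of C4, N5, H9 and C9. As drawn, C4 bears the cyano group, the chain nitrogen and the double bond to N5, while C9 is the terminal alkene carbon that bears H9. The chain links C4 to C9 through that nitrogen, so C4-C9 closes a five-membered ring. C9-H9 breaks, N5-H9 forms and C4-N5 drops to a single bond. C9 keeps its double bond to its neighbouring carbon. In the product C4 has four single bonds: to the cyano carbon, to N5, to the ring nitrogen and to C9.

The forecaster reasoned that such a hydrogen transfer would be costly. It mistakenly took H9 to travel between two atoms that were themselves becoming bonded (C9 bonds to C4, not to N5), and it expected poor orbital overlap along the path. It expected a strong vinylic carbon-hydrogen bond to be the price of the step. The forecaster judged that the cyano group on C4 and the tether would ease the four-centre core only slightly. It concluded that these costs would set the barrier. The forecaster reasoned that strong bonds would break and form with slight net drive, so the transition state should be roughly synchronous and central. It expected H9 to stand between C9 and N5, with C9-H9 clearly stretched and N5-H9 clearly forming.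

Energies come next, and one convention covers them: barriers are counted from the minimum at the reactant end of the path; unless something else is named they are given in electronic energy, in the gas phase, at ωB97M-V/def2-TZVP//B3LYP-D3(BJ)/def2-SVP. The calculation gives a barrier of 93.3 kcal/mol in electronic energy above the minimum at the reactant end of the path at ωB97M-V/def2-TZVP//B3LYP-D3(BJ)/def2-SVP in the gas phase. The blind forecast of 48.0 kcal/mol for the barrier in electronic energy above the minimum at the reactant end of the path at ωB97M-V/def2-TZVP//B3LYP-D3(BJ)/def2-SVP in the gas phase came out 45.3 kcal/mol too low. For the step as a whole there is a reaction energy in electronic energy between the minima at the two ends of the path at ωB97M-V/def2-TZVP//B3LYP-D3(BJ)/def2-SVP in the gas phase that comes to -6.7 kcal/mol.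

Now the saddle point itself, which has a single imaginary frequency of 958i cm-1. C9-H9 makes up 66% of the stretching of the three forming and breaking bonds in the imaginary mode, and N5-H9 makes up 34% of the stretching of the three forming and breaking bonds in the imaginary mode. As for the ring bond, C4-C9 makes up 0% of the stretching of the three forming and breaking bonds in the imaginary mode.

The bond that breaks comes next. The optimised structures give a C9-H9 distance of 1.09 Å at the reactant end of the path and then a C9-H9 distance of 1.60 Å at the transition state. The forecast of 1.38 Å for C9-H9 came out 0.22 Å too short.

The bond that receives H9 is N5-H9, with an N5-H9 distance of 1.02 Å at the product end of the path and an N5-H9 distance of 1.17 Å at the transition state. The forecast of 1.35 Å for N5-H9 came out 0.18 Å too long.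

The new bond C4-C9 stands at a C4-C9 distance of 2.61 Å, and then at a C4-C9 distance of 1.53 Å at the product end of the path.

Bond orders and charges complete the description of this structure: by bond order is meant the Wiberg bond order in the IAO basis, by charge the IAO charge, at B3LYP-D3(BJ)/def2-SVP. The saddle point has a C4-C9 bond order of 0.21 at the transition state, an N5-H9 bond order of 0.61 and a C9-H9 bond order of 0.31. Beside them stands a C4-N5 bond order of 1.33. On H9 the calculation has a charge of 0.15 e on H9 at the reactant end of the path, then a charge of 0.23 e on H9 at the transition state. On C9 it has a charge of -0.29 e on C9 at the reactant end of the path, then a charge of -0.36 e on C9 at the transition state.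

How far has each bond come? C4-C9 has made 21% of its change in bond order, while N5-H9 has made 66% of its change in bond order. In the same structure, C9-H9 has made 68% of its change in bond order. At the transition state, C4-C9 is less advanced than C9-H9. The three forming and breaking bonds have made 52% of their change in bond order on average at the transition state, and the structure has a synchronicity of 0.71 at the transition state. With C4-C9 lagging, the transition state is less synchronous than the forecaster expected.

Now the position of the transition state. The blind forecast that the transition state would be central holds: this is a central transition state.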